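`N#C[C:2]#[N+:8][O-:4].COC(=O)[C:9](Br)=[CH2:6]`

Five atoms form the ring in which the bonds change at the saddle point: C2, N8 and O4 of `N#C[C:2]#[N+:8][O-:4]`, and C6 and C9 of `COC(=O)[C:9](Br)=[CH2:6]`. In the nitrile oxide, C2 bears a cyano group and is joined to N8 by a triple bond; N8 bears the formal positive charge and O4 the formal negative charge. In the alkene, C6 is the methylene end, while C9 bears both the bromine atom and the methyl ester group. Two new bonds are needed to join the molecules. C2-C6 forms between the nitrile oxide carbon and the methylene end, and O4-C9 forms between the oxygen and the substituted carbon. As drawn, C2-N8 drops to a double bond and C6-C9 drops to a single bond. The product `COC(=O)[C@@:9]1(Br)[O:4][N:8]=[C:2](C#N)[CH2:6]1` is a five-membered heterocycle in which C9 has become a stereocentre with four different neighbours. At the saddle point, the ester carbonyl group is s-cis to the reacting C6-C9 double bond.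

The saddle point and the minima on both sides were optimised at B3LYP-D3(BJ)/def2-SVP in the gas phase; each of the other levels enters as a single point on those geometries. How high is the barrier at the level of the geometries? What do the same structures give at the other two levels? As a convention, energies are given in electronic energy at B3LYP-D3(BJ)/def2-SVP in the gas phase, unless something else is named, and a barrier is counted from the separated molecules.

For the approach of the two molecules, the barrier in electronic energy above the separated molecules in the gas phase, always with the saddle point and the minima on both sides as optimised at B3LYP-D3(BJ)/def2-SVP, comes to 7.8 kcal/mol at B3LYP-D3(BJ)/def2-SVP, 14.3 kcal/mol at B3LYP/def2-SVP and 13.8 kcal/mol at ωB97X-D/def2-TZVP.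

The reaction energies form a separate question. The optimisation level yields a -40.2 kcal/mol reaction energy in electronic energy between the separate, relaxed molecules of the two sides at B3LYP-D3(BJ)/def2-SVP in the gas phase. The second level assigns the ring closure a -34.2 kcal/mol reaction energy in electronic energy between the separate, relaxed molecules of the two sides at B3LYP/def2-SVP//B3LYP-D3(BJ)/def2-SVP in the gas phase. The third level returns a -44.7 kcal/mol reaction energy in electronic energy between the separate, relaxed molecules of the two sides at ωB97X-D/def2-TZVP//B3LYP-D3(BJ)/def2-SVP in the gas phase.

There remain the shifts of the barrier against the level of the geometries, taken in the same order. For the second level, in electronic energy in the gas phase, the change from B3LYP-D3(BJ)/def2-SVP to B3LYP/def2-SVP//B3LYP-D3(BJ)/def2-SVP raises the barrier, counted from the separated molecules, by 6.6 kcal/mol. For the third level, in electronic energy in the gas phase, the change from B3LYP-D3(BJ)/def2-SVP to ωB97X-D/def2-TZVP//B3LYP-D3(BJ)/def2-SVP raises the barrier, counted from the separated molecules, by 6.1 kcal/mol.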